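The 4-chlorophenyl member: `CC[C@@:3]1(c2ccc(Cl)cc2)[CH2:1][C:5](=O)[O:4]1>>CC[C:3](c1ccc(Cl)cc1)=[CH2:1].O=[C:5]=[O:4]`. The cyclopentyl member: `CC[C@@:3]1(C2CCCC2)[CH2:1][C:5](=O)[O:4]1>>CC[C:3](C1CCCC1)=[CH2:1].O=[C:5]=[O:4]`. Read from left to right, both reactions drawn here are of one class: each is a loss of carbon dioxide from a beta-lactone ([2+2] cycloreversion to an alkene).

One swap separates the two: the 4-chlorophenyl member carries a 4-chlorophenyl group where the cyclopentyl member carries a cyclopentyl group, and the rest of the two drawings is the same. Each reactant is a four-membered ring of three carbons and one oxygen, with a carbonyl oxygen outside the ring. Round the ring, in both members: C3 is bonded to C1, C1 is a methylene bonded to C5, C5 is the carbonyl carbon bonded to O4, and O4 closes back onto C3. Besides C1 and O4, C3 carries an ethyl group and the changed group. That group therefore sits directly on a reacting atom, C3, one end of a breaking bond. In the 4-chlorophenyl group the chlorine stands para to the ring carbon bonded to C3; the cyclopentyl group is a saturated carbon ring joined to C3 through one of its carbons. Two bonds break, C1-C5 and C3-O4, and none forms. C1-C3 rises to a double bond, and so does O4-C5. The products are carbon dioxide, holding C5 and O4, and an alkene with a methylene end at C1.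

The two barriers have the same kind of zero: the reactant at its lowest located minimum; two barriers that lie 1.0 kcal/mol or less apart count as too close to call; the barriers are given in electronic energy, all of them at B3LYP-D3(BJ)/def2-SVP; no structure is optimised anew in the solvent model: the geometries are the gas-phase ones. For the 4-chlorophenyl member the barrier in the gas phase is 31.6 kcal/mol, for the cyclopentyl member it is 31.9 kcal/mol; at 0.3 kcal/mol apart the two are too close to call. The 4-chlorophenyl member comes to a barrier of 24.6 kcal/mol in a conductor-like polarizable continuum model of acetonitrile, the cyclopentyl member to one of 27.7 kcal/mol; the 4-chlorophenyl member's is the lower by 3.1 kcal/mol. Set against the gas phase, the conductor-like model of acetonitrile moves the 4-chlorophenyl member's barrier by -7.0 kcal/mol and the cyclopentyl member's by -4.2 kcal/mol; the gap, the cyclopentyl member's barrier less the 4-chlorophenyl member's, goes from +0.3 kcal/mol to +3.1 kcal/mol: a move of 2.8 kcal/mol. Across 196 counted pairs of 106 reactions in this class, the median size of a barrier's move is 4.3 kcal/mol, that of a gap's move 1.4 kcal/mol; 3.1 kcal/mol or less is the move of eight gaps in ten; the order that is called in the gas phase, in 151 pairs, stands in the conductor-like model of acetonitrile in 140, is turned round in none and is too close to call in 11; the count takes in this pair too. Should a further pair of this class come up, the gap in the gas phase carries over to the conductor-like model of acetonitrile as it is, within 3.1 kcal/mol in eight cases of ten; against a gap's 1.4 kcal/mol, a barrier's own median move is 4.3 kcal/mol: twice as much or more; the 3.1 kcal/mol comes from the spread of the gaps' moves and says nothing of the error of the continuum model. Worked on this pair: a move of 2.8 kcal/mol, within the allowance of 3.1 kcal/mol; in the gas phase the two are too close to call; in the conductor-like model of acetonitrile the 4-chlorophenyl member has the lower barrier.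

How often such an estimate holds was counted on some computed cases of the class; for further cases it may hold less often.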